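`C1COC([C:1]2=[CH:5][CH2:4]C[CH2:9]2)O1`

Reading this as a synthetic chemist, I start with the drawing. C1 sits in a five-membered carbon ring and carries the acetal group, itself a five-membered ring with two oxygens, joined through the carbon between those oxygens. C1 is doubly bonded to C5. C9 is the ring neighbour of C1 and carries H9, C4 is the ring neighbour of C5 and carries H4, and one unlabelled methylene links C4 to C9.

As drawn, from left to right, this step is a loss of dihydrogen from a five-membered ring (a 1,4-elimination across the ring).

On paper, H9-C9 and C4-H4 break and H9-H4 forms. C9-C1 and C5-C4 each rise to a double bond, and C1-C5 drops to a single bond. The products are `[CH:4]1=[CH:5][C:1](C2OCCO2)=[CH:9]C1`, where the acetal group still stands on C1, and `[H][H]`.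

The forecaster reasoned that the step would trade two bonds to hydrogen and one pi bond for H9-H4 and a conjugated diene. It judged that going from an alkene to a diene would cost energy, and that conjugation in the new ring would pay back some of it. The acetal group was expected to be a spectator. The forecaster argued that the cost of the barrier would come from H9-H4 having to form while H9-C9 and C4-H4 were already largely broken. It expected the saddle point to lie above the product.

What follows is electronic energy at ωB97M-V/def2-TZVP on geometries from B3LYP-D3(BJ)/def2-SVP in the gas phase wherever nothing else is named, with each barrier counted from the reactant at its lowest located minimum.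

The price of the whole step, ring on one side and separated products on the other, is a reaction energy of 32.9 kcal/mol in electronic energy between the separate, relaxed molecules of the two sides at ωB97M-V/def2-TZVP//B3LYP-D3(BJ)/def2-SVP in the gas phase. The blind forecast of 32.0 kcal/mol for the reaction energy in electronic energy between the separate, relaxed molecules of the two sides at ωB97M-V/def2-TZVP//B3LYP-D3(BJ)/def2-SVP in the gas phase was 0.9 kcal/mol too low, which counts as a hit.

Now the climb itself, where the calculation arrives at a 65.0 kcal/mol barrier in electronic energy above the reactant at its lowest located minimum at ωB97M-V/def2-TZVP//B3LYP-D3(BJ)/def2-SVP in the gas phase. The blind forecast of 70.0 kcal/mol for the barrier in electronic energy above the reactant at its lowest located minimum at ωB97M-V/def2-TZVP//B3LYP-D3(BJ)/def2-SVP in the gas phase was 5.0 kcal/mol too high.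

That figure is bare electronic energy, and the same saddle point can be quoted in other currencies. With zero-point energy counted in, the figure is a 59.9 kcal/mol barrier in electronic energy with zero-point energy above the reactant at its lowest located minimum at ωB97M-V/def2-TZVP//B3LYP-D3(BJ)/def2-SVP in the gas phase. Enthalpy gives a 59.6 kcal/mol barrier in enthalpy above the reactant at its lowest located minimum at ωB97M-V/def2-TZVP//B3LYP-D3(BJ)/def2-SVP in the gas phase. The harmonic free energy comes out as a 60.0 kcal/mol barrier in free energy (harmonic, 1 atm) above the reactant at its lowest located minimum at ωB97M-V/def2-TZVP//B3LYP-D3(BJ)/def2-SVP in the gas phase.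

The treatment of low modes after Grimme places each vibration's entropy between that of a harmonic oscillator and that of a free rotor, the softer the vibration the closer to the rotor, while zero-point energy and enthalpy stay harmonic. Treated this way, the saddle point stands at a 60.2 kcal/mol barrier in free energy (low modes after Grimme, 1 atm) above the reactant at its lowest located minimum at ωB97M-V/def2-TZVP//B3LYP-D3(BJ)/def2-SVP in the gas phase. With the standard state changed, the harmonic treatment gives a 60.0 kcal/mol barrier in free energy (harmonic, 1 M) above the reactant at its lowest located minimum at ωB97M-V/def2-TZVP//B3LYP-D3(BJ)/def2-SVP in the gas phase. The Grimme treatment then gives a 60.2 kcal/mol barrier in free energy (low modes after Grimme, 1 M) above the reactant at its lowest located minimum at ωB97M-V/def2-TZVP//B3LYP-D3(BJ)/def2-SVP in the gas phase.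

Last come the same structures under other levels of theory. With the saddle point and the minima on both sides kept as optimised at B3LYP-D3(BJ)/def2-SVP, the barrier in electronic energy above the reactant at its lowest located minimum in the gas phase comes to 61.4 kcal/mol at B3LYP-D3(BJ)/def2-SVP, 68.0 kcal/mol at M06-2X/6-31G(d), 61.8 kcal/mol at PBE0-D3(BJ)/def2-SVP, 61.5 kcal/mol at PBE0-D3(BJ)/def2-TZVP and 65.0 kcal/mol at ωB97M-V/def2-TZVP. Each can also be read against the level that produced the geometries. Set against B3LYP-D3(BJ)/def2-SVP, M06-2X/6-31G(d)//B3LYP-D3(BJ)/def2-SVP raises the barrier, counted from the reactant at its lowest located minimum, by 6.6 kcal/mol, both in electronic energy in the gas phase. Next, set against B3LYP-D3(BJ)/def2-SVP, PBE0-D3(BJ)/def2-SVP//B3LYP-D3(BJ)/def2-SVP moves the barrier, counted from the reactant at its lowest located minimum, by 0.4 kcal/mol, which counts as about the same, both in electronic energy in the gas phase. Then, set against B3LYP-D3(BJ)/def2-SVP, PBE0-D3(BJ)/def2-TZVP//B3LYP-D3(BJ)/def2-SVP moves the barrier, counted from the reactant at its lowest located minimum, by 0.1 kcal/mol, which counts as about the same, both in electronic energy in the gas phase.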